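`C/[N:7]=[C:2](N)\[C:6](O)=[CH:4]/C`

What does one methyl group on N7 do to a four-membered ring closure? I start from the structures. The methyl member is `C/[N:7]=[C:2](N)\[C:6](O)=[CH:4]/C`. The hydrogen member is `[H]/[N:7]=[C:2](N)\[C:6](O)=[CH:4]/C`. Everything else is the same in both: the amino group on C2, the hydroxyl group on C6, the methyl group on C4.

I trace the chain. N7 is doubly bonded to C2. C2 is singly bonded to C6. C6 is doubly bonded to C4. The ends of this chain are N7 and C4. The products are `C[N:7]1[C:2](N)=[C:6](O)[CH:4]1C` and `C[CH:4]1[NH:7][C:2](N)=[C:6]1O`. In each, C4-N7 forms. That closes a ring of four atoms. C2-N7 drops to a single bond. C6-C4 drops to a single bond. C2-C6 rises to a double bond.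

Where does the changed group sit? It sits on N7 itself, an atom that takes up a new bond. My questions are these. How high is the barrier in each case? How long is the new bond at each saddle point? Where along the path does each saddle point lie? Where does each step end?

I need energies now, and for them the level is ωB97M-V/def2-TZVP//B3LYP-D3(BJ)/def2-SVP in the gas phase and the energies are given in electronic energy, unless something else is named; a barrier is counted from the minimum at the reactant end of the path. The calculation finds that going from the hydrogen member to the methyl member raises the barrier in electronic energy above the minimum at the reactant end of the path at ωB97M-V/def2-TZVP//B3LYP-D3(BJ)/def2-SVP in the gas phase by 1.8 kcal/mol, from 63.1 kcal/mol to 64.9 kcal/mol.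

Now the transition states. The varied group is attached to one end of C4-N7. I ask about that bond and commit to it. The calculation gives that C4-N7 at the transition state of the hydrogen member, 2.10 Å, is shorter than that bond at the transition state of the methyl member, 2.14 Å.

Next comes the position of each saddle point on its path. Position is a statement about how the bonds have changed, and here bond orders are Wiberg bond orders in the IAO basis, at B3LYP-D3(BJ)/def2-SVP. By that measure, the transition state of the hydrogen member is late. For the other one, the transition state of the methyl member is central.

Then the end of the step. I have an open chain on one side and a ring of four atoms on the other. What does the closure cost in each case? According to the calculation, the reaction energy in electronic energy between the minima at the two ends of the path at ωB97M-V/def2-TZVP//B3LYP-D3(BJ)/def2-SVP in the gas phase for the hydrogen member, 26.1 kcal/mol, is higher than that for the methyl member, 22.6 kcal/mol.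

One check is left. What do the barriers look like at the level of the geometries? There the calculation gives a 62.6 kcal/mol barrier in electronic energy above the minimum at the reactant end of the path at B3LYP-D3(BJ)/def2-SVP in the gas phase for the hydrogen member. It also gives a 62.6 kcal/mol barrier in electronic energy above the minimum at the reactant end of the path at B3LYP-D3(BJ)/def2-SVP in the gas phase for the methyl member.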